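What exactly changes, atom by atom, when this ring meets this alkene?

Let us look at the groups on and beside the reacting atoms, in the step as drawn: `[cH:8]1[cH:1][cH:6][n:3][n:10][cH:7]1.C[C:11](CO)=[CH2:9]>>C[C@@:11]1(CO)[C@H:7]2[CH:8]=[CH:1][C@H:6]([N:3]=[N:10]2)[CH2:9]1`.

As drawn, from left to right, this step is a Diels-Alder reaction of an azine with an alkene.

Take the left side slowly. One molecule, `[cH:8]1[cH:1][cH:6][n:3][n:10][cH:7]1`, is a six-membered ring of four carbons and two adjacent nitrogens, running C8, C1, C6, N3, N10, C7. Its reacting atoms are C6 and C7: each bears one hydrogen, C6 is bonded to N3, and C7 is bonded to N10. The other molecule, `[CH2:9]=[C:11](C)CO`, is an alcohol whose carbon-carbon double bond is C9-C11. C9 is a methylene end with two hydrogens, and C11 bears a methyl group and a hydroxymethyl group.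

The right side is one molecule, `C[C@:11]1(CO)[CH2:9][C@@H:6]2[CH:1]=[CH:8][C@H:7]1[N:10]=[N:3]2`. Two bonds are new: C6-C9 forms at the methylene end, and C7-C11 forms at the carbon with the methyl and hydroxymethyl groups. C6 and C7 are now joined by three bridges of two atoms each: C1 and C8, N3 and N10, C9 and C11. No bond breaks. C9-C11, C6-N3, N10-C7, C1-C6 and C8-C7 each drop to a single bond. N3-N10 and C8-C1 each rise to a double bond.

A reaction energy is the difference between the separate, relaxed molecules of the two sides; all energies are electronic energies in the gas phase; the geometries come from B3LYP-D3(BJ)/def2-SVP and stay the same at both levels.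

The reaction energy of this step is -9.9 kcal/mol at B3LYP-D3(BJ)/def2-SVP, -12.9 kcal/mol at ωB97M-V/def2-TZVP: the reaction energy shifts by -3.0 kcal/mol.

In this class, with 586 steps counted, the shift has a median of -3.8 kcal/mol, eight of ten from -5.1 kcal/mol to -2.7 kcal/mol; among those counted, this step lies inside that span.

For a further step in this class, its reaction energy at B3LYP-D3(BJ)/def2-SVP less 3.8 kcal/mol stands for the one at ωB97M-V/def2-TZVP, give or take 1.3 kcal/mol, as far as that span reaches from the median; it is the shift's spread that the margin measures: how near either level comes to the true value is another matter.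

For this step the rule yields -9.9 kcal/mol less 3.8 kcal/mol, that is -13.7 kcal/mol, where ωB97M-V/def2-TZVP gives -12.9 kcal/mol; 0.8 kcal/mol apart, inside the margin.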